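`O=[S@:1](c1c(F)c(F)c(F)c(F)c1F)[O:9][CH2:3][CH:4]=[CH2:8]`

I begin with the ring in which the bonds change: at the saddle point the reacting atoms S1, O9, C3, C4 and C8 form a ring of five atoms. The step as drawn is `O=[S@:1](c1c(F)c(F)c(F)c(F)c1F)[O:9][CH2:3][CH:4]=[CH2:8]>>O=[S@@:1](c1c(F)c(F)c(F)c(F)c1F)([CH2:8][CH:4]=[CH2:3])=[O:9]`. As drawn, from left to right, this step is a [2,3] rearrangement of an allyl sulfinate to an allyl sulfone.

I read the two sides. On the left, O9 links S1 to C3, and C4 and C8 carry the double bond. On the right, C8 is bonded to S1. So C8-S1 forms and C3-O9 breaks. C4-C3 rises to a double bond. C8-C4 drops to a single bond. O9-S1 rises to a double bond. The fluorinated aryl group stays on S1.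

Now my questions. How high is the saddle point above the reactant? How far does that number differ from level to level? Does the reaction energy keep its sign?

I fix the structures now. The saddle point and the minima on both sides were optimised at B3LYP-D3(BJ)/def2-SVP. Every other level is a single-point calculation on those structures. The level is B3LYP-D3(BJ)/def2-SVP in the gas phase and the energies are given in electronic energy, unless something else is named; a barrier is counted from the reactant at its lowest located minimum.

I start at the level of the geometry. The climb to the saddle point comes out as a 37.2 kcal/mol barrier in electronic energy above the reactant at its lowest located minimum at B3LYP-D3(BJ)/def2-SVP in the gas phase. For the two sides I note a reaction energy of 5.6 kcal/mol in electronic energy between the separate, relaxed molecules of the two sides at B3LYP-D3(BJ)/def2-SVP in the gas phase.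

I keep the functional and change the basis set. The step now carries a 29.9 kcal/mol barrier in electronic energy above the reactant at its lowest located minimum at B3LYP-D3(BJ)/def2-TZVP//B3LYP-D3(BJ)/def2-SVP in the gas phase. Its two sides show a reaction energy of -9.0 kcal/mol in electronic energy between the separate, relaxed molecules of the two sides at B3LYP-D3(BJ)/def2-TZVP//B3LYP-D3(BJ)/def2-SVP in the gas phase. Set against B3LYP-D3(BJ)/def2-SVP, B3LYP-D3(BJ)/def2-TZVP//B3LYP-D3(BJ)/def2-SVP lowers the barrier, counted from the reactant at its lowest located minimum, by 7.3 kcal/mol, both in electronic energy in the gas phase.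

I change the functional and take its two basis sets in turn. The calculation gives a 43.6 kcal/mol barrier in electronic energy above the reactant at its lowest located minimum at M06-2X/6-31G(d)//B3LYP-D3(BJ)/def2-SVP in the gas phase. Beside it I write a reaction energy of 3.1 kcal/mol in electronic energy between the separate, relaxed molecules of the two sides at M06-2X/6-31G(d)//B3LYP-D3(BJ)/def2-SVP in the gas phase. Set against B3LYP-D3(BJ)/def2-SVP, M06-2X/6-31G(d)//B3LYP-D3(BJ)/def2-SVP raises the barrier, counted from the reactant at its lowest located minimum, by 6.4 kcal/mol, both in electronic energy in the gas phase.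

I change the basis set once more. The climb is now a 43.1 kcal/mol barrier in electronic energy above the reactant at its lowest located minimum at M06-2X/6-311+G(d,p)//B3LYP-D3(BJ)/def2-SVP in the gas phase. The two sides stand at a reaction energy of 3.9 kcal/mol in electronic energy between the separate, relaxed molecules of the two sides at M06-2X/6-311+G(d,p)//B3LYP-D3(BJ)/def2-SVP in the gas phase. Set against B3LYP-D3(BJ)/def2-SVP, M06-2X/6-311+G(d,p)//B3LYP-D3(BJ)/def2-SVP raises the barrier, counted from the reactant at its lowest located minimum, by 5.9 kcal/mol, both in electronic energy in the gas phase.

I turn to another functional. This step has a 40.6 kcal/mol barrier in electronic energy above the reactant at its lowest located minimum at ωB97X-D/6-311+G(d,p)//B3LYP-D3(BJ)/def2-SVP in the gas phase. Its two sides give a reaction energy of 0.5 kcal/mol in electronic energy between the separate, relaxed molecules of the two sides at ωB97X-D/6-311+G(d,p)//B3LYP-D3(BJ)/def2-SVP in the gas phase. Set against B3LYP-D3(BJ)/def2-SVP, ωB97X-D/6-311+G(d,p)//B3LYP-D3(BJ)/def2-SVP raises the barrier, counted from the reactant at its lowest located minimum, by 3.4 kcal/mol, both in electronic energy in the gas phase.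

One level remains. I read a 37.8 kcal/mol barrier in electronic energy above the reactant at its lowest located minimum at ωB97M-V/def2-TZVP//B3LYP-D3(BJ)/def2-SVP in the gas phase. For the two sides I note a reaction energy of -8.8 kcal/mol in electronic energy between the separate, relaxed molecules of the two sides at ωB97M-V/def2-TZVP//B3LYP-D3(BJ)/def2-SVP in the gas phase. Set against B3LYP-D3(BJ)/def2-SVP, ωB97M-V/def2-TZVP//B3LYP-D3(BJ)/def2-SVP moves the barrier, counted from the reactant at its lowest located minimum, by 0.6 kcal/mol, which counts as about the same, both in electronic energy in the gas phase.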